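What happens to the atoms when this pyrone meets chloroethene?

Begin with the groups around the reacting atoms in the drawing: `O=c1o[cH:6][cH:5][cH:1][cH:8]1.Cl[CH:2]=[CH2:4]>>O=C1O[C@H:6]2[CH:5]=[CH:1][C@@H:8]1[CH2:4][C@@H:2]2Cl`.

As drawn, from left to right, this step is a Diels-Alder reaction of a 2-pyrone with an alkene.

The left-hand side holds two molecules. One is the pyrone, a six-membered ring with a ring oxygen and a carbonyl carbon side by side, and four ring carbons that each bear one hydrogen. The reacting carbons are the two at the ends of that row of four: C6 is bonded to the ring oxygen, and C8 is bonded to the carbonyl carbon. The other molecule is chloroethene: C2 carries the chlorine and one hydrogen, and C4 is the methylene end.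

The right-hand side holds one molecule, a bridged lactone. Two bonds are new there. C8-C4 forms, joining the carbonyl-side end of the pyrone to the methylene end, and C6-C2 forms, joining the oxygen-side end to the chlorine-bearing carbon. No bond is lost outright. What is gone is double-bond character: C4-C2 drops to a single bond, and in the pyrone ring C5-C6 and C8-C1 each drop to a single bond, while C1-C5 rises to a double bond. Three bridges of two atoms each link C6 and C8 on the product side, and the product is drawn with a defined configuration at C6, C8 and C2.

A single level serves throughout, B3LYP-D3(BJ)/def2-SVP in the gas phase, for geometries and harmonic frequencies too; throughout this class two molecules become one; a reaction energy here is the product side's energy less the reactant side's, taken between the separate, relaxed molecules of the two sides. This step's reaction energy: -27.1 kcal/mol in electronic energy, -22.2 kcal/mol with zero-point energy; the correction is +4.9 kcal/mol. Every vibration keeps some energy even at absolute zero, its zero-point energy; one molecule made from two has more vibrations than the two had together. Across all classes, over 22,029 computed steps in which two molecules become one (none larger than 28 non-hydrogen atoms), the middle one of the corrections is +4.5 kcal/mol; four in five stay between +3.4 kcal/mol and +5.6 kcal/mol; for a similar step of a class not counted here: add 4.5 kcal/mol to its electronic reaction energy; margin 1.1 kcal/mol. That margin comes from the classes counted, most of them cycloadditions, and holds less often outside them. In this class by itself 317 steps are counted: a median correction of +4.5 kcal/mol, with four in five from +4.1 kcal/mol to +4.9 kcal/mol; this step lies at the upper end of that range. The finer rule puts the reaction energy with zero-point energy of a further step of the class at its electronic reaction energy plus 4.5 kcal/mol, margin 0.4 kcal/mol, as far as that range reaches from the median; neither margin says how accurate a reaction energy is at this level: each measures the spread of the correction. On this step the coarser rule gives -22.6 kcal/mol against -22.2 kcal/mol computed: 0.4 kcal/mol apart, inside the coarser rule's margin of 1.1 kcal/mol. By the class's median, -27.1 kcal/mol plus 4.5 kcal/mol, the estimate for this step is -22.6 kcal/mol: a gap of 0.4 kcal/mol to the computed -22.2 kcal/mol, inside the class's margin of 0.4 kcal/mol; of the two rules neither lands nearer.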